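`FC(F)(F)[C:6]([CH:3]=[CH2:4])=[CH2:2].Fc1c(F)c(F)c(C[CH:5]=[O:7])c(F)c1F`

The ring in which the bonds change holds six atoms at the saddle point, C2, C6, C3, C4, C5 and O7, and the reaction as drawn shows where each of them starts and ends: `FC(F)(F)[C:6]([CH:3]=[CH2:4])=[CH2:2].Fc1c(F)c(F)c(C[CH:5]=[O:7])c(F)c1F>>Fc1c(F)c(F)c(C[C@@H:5]2[CH2:4][CH:3]=[C:6](C(F)(F)F)[CH2:2][O:7]2)c(F)c1F`. The step drawn here, read from left to right, is a hetero-Diels-Alder reaction of a diene with a heterodienophile.

Which bonds have to change on the way across? Reading the two sides answers this. On the left stand two separate molecules. The trifluoromethyl group stands on C6 of the diene, whose two methylene ends are C2 and C4. The aldehyde carbon C5 carries a methylene group bearing the pentafluorophenyl ring. On the right, C4-C5 is a new bond, and C2-O7 is a new bond as well. C5-O7 drops to a single bond. C4-C3 drops to a single bond. C6-C2 drops to a single bond. C3-C6 rises to a double bond. The product therefore has a six-membered ring containing O7 and one carbon-carbon double bond, with the trifluoromethyl group still on C6.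

Which structures are the energies built on? The saddle point, which is the exo one, and the minima on both sides were optimised at B3LYP-D3(BJ)/def2-SVP. Every other level named below is a single point on those geometries.

How high is the barrier at the level of the geometry? What follows is electronic energy at B3LYP-D3(BJ)/def2-SVP in the gas phase, with each barrier counted from the separated molecules, wherever nothing else is named. The calculation finds a 20.1 kcal/mol barrier in electronic energy above the separated molecules at B3LYP-D3(BJ)/def2-SVP in the gas phase for this step.

And what separates the two sides of the drawing? Here the step has a reaction energy of -31.0 kcal/mol in electronic energy between the separate, relaxed molecules of the two sides at B3LYP-D3(BJ)/def2-SVP in the gas phase.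

What happens to these two values at PBE0-D3(BJ)/def2-TZVP? The saddle point now stands at a 20.0 kcal/mol barrier in electronic energy above the separated molecules at PBE0-D3(BJ)/def2-TZVP//B3LYP-D3(BJ)/def2-SVP in the gas phase. The two sides of the step are separated by a reaction energy of -34.6 kcal/mol in electronic energy between the separate, relaxed molecules of the two sides at PBE0-D3(BJ)/def2-TZVP//B3LYP-D3(BJ)/def2-SVP in the gas phase. Set against the starting value, from B3LYP-D3(BJ)/def2-SVP to PBE0-D3(BJ)/def2-TZVP//B3LYP-D3(BJ)/def2-SVP the barrier, counted from the separated molecules, moves by 0.1 kcal/mol: the two values count as about the same; both barriers are in electronic energy in the gas phase.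

Two levels remain, and both carry one basis set in their names. What does M06-2X/6-311+G(d,p) give? For the saddle point there is a 24.5 kcal/mol barrier in electronic energy above the separated molecules at M06-2X/6-311+G(d,p)//B3LYP-D3(BJ)/def2-SVP in the gas phase. For the two sides there is a reaction energy of -32.2 kcal/mol in electronic energy between the separate, relaxed molecules of the two sides at M06-2X/6-311+G(d,p)//B3LYP-D3(BJ)/def2-SVP in the gas phase. From B3LYP-D3(BJ)/def2-SVP to M06-2X/6-311+G(d,p)//B3LYP-D3(BJ)/def2-SVP the barrier, counted from the separated molecules, rises by 4.4 kcal/mol; both barriers are in electronic energy in the gas phase.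

The last question goes to ωB97X-D/6-311+G(d,p): what are its values for this step? The saddle point comes out with a 24.8 kcal/mol barrier in electronic energy above the separated molecules at ωB97X-D/6-311+G(d,p)//B3LYP-D3(BJ)/def2-SVP in the gas phase. Across the whole step stands a reaction energy of -31.7 kcal/mol in electronic energy between the separate, relaxed molecules of the two sides at ωB97X-D/6-311+G(d,p)//B3LYP-D3(BJ)/def2-SVP in the gas phase. From B3LYP-D3(BJ)/def2-SVP to ωB97X-D/6-311+G(d,p)//B3LYP-D3(BJ)/def2-SVP the barrier, counted from the separated molecules, rises by 4.7 kcal/mol; both barriers are in electronic energy in the gas phase.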